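`C[C:9]1=[C:1](OC(F)(F)F)[C@H:7]2CC[C@@H:3]1[C:4]2=[O:8]`

Start with the groups on the drawing. A methyl group sits on C9 and a trifluoromethoxy group on C1, and these two carbons share the ring double bond. Beside them stand the bridgeheads: C3 is joined to C9, C7 is joined to C1, and the carbonyl carbon C4 spans C3 and C7. Here is the reaction as drawn: `C[C:9]1=[C:1](OC(F)(F)F)[C@H:7]2CC[C@@H:3]1[C:4]2=[O:8]>>C[C:9]1=[CH:3]CC[CH:7]=[C:1]1OC(F)(F)F.[C-:4]#[O+:8]`

The step drawn here, read from left to right, is a cheletropic loss of carbon monoxide from a cyclic ketone to a diene.

What has to change? C7-C4 and C3-C4 break, C7-C1 and C9-C3 each rise to a double bond, and C1-C9 drops to a single bond. C4-O8 becomes the triple bond of carbon monoxide.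

What would you forecast from the drawing alone? The forecaster reasoned that both bridge bonds would break in a single motion. It expected the neighbouring alkene to support that motion and keep the barrier beneath that of a simple homolytic cleavage. It also expected the methyl and trifluoromethoxy groups to ease the developing diene slightly. The forecaster argued that the new conjugation and the tightening carbon-oxygen bond should outweigh the two lost carbon-carbon single bonds. The step should then run downhill on the electronic surface.

So how high is the saddle point? What follows is electronic energy at ωB97M-V/def2-TZVP on geometries from B3LYP-D3(BJ)/def2-SVP in the gas phase wherever nothing else is named, with each barrier counted from the reactant at its lowest located minimum. For this step the calculation has a barrier of 37.3 kcal/mol in electronic energy above the reactant at its lowest located minimum at ωB97M-V/def2-TZVP//B3LYP-D3(BJ)/def2-SVP in the gas phase. As to the climb, the blind forecast of 28.0 kcal/mol for the barrier in electronic energy above the reactant at its lowest located minimum at ωB97M-V/def2-TZVP//B3LYP-D3(BJ)/def2-SVP in the gas phase lies 9.3 kcal/mol under the calculated value.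

Now go through the kinds of energy. With zero-point energy you have a barrier of 34.7 kcal/mol in electronic energy with zero-point energy above the reactant at its lowest located minimum at ωB97M-V/def2-TZVP//B3LYP-D3(BJ)/def2-SVP in the gas phase. Enthalpy comes next, with a barrier of 35.2 kcal/mol in enthalpy above the reactant at its lowest located minimum at ωB97M-V/def2-TZVP//B3LYP-D3(BJ)/def2-SVP in the gas phase.

And what is the free energy of activation? It is the thermodynamic price of reaching the saddle point, the quantity that fixes the rate of the step.

The harmonic treatment gives a barrier of 34.4 kcal/mol in free energy (harmonic, 1 atm) above the reactant at its lowest located minimum at ωB97M-V/def2-TZVP//B3LYP-D3(BJ)/def2-SVP in the gas phase. Treat the low modes separately and you have a barrier of 34.4 kcal/mol in free energy (low modes after Grimme, 1 atm) above the reactant at its lowest located minimum at ωB97M-V/def2-TZVP//B3LYP-D3(BJ)/def2-SVP in the gas phase. Change the standard state and you have a barrier of 34.4 kcal/mol in free energy (harmonic, 1 M) above the reactant at its lowest located minimum at ωB97M-V/def2-TZVP//B3LYP-D3(BJ)/def2-SVP in the gas phase. Both choices at once give a barrier of 34.4 kcal/mol in free energy (low modes after Grimme, 1 M) above the reactant at its lowest located minimum at ωB97M-V/def2-TZVP//B3LYP-D3(BJ)/def2-SVP in the gas phase.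

Where does the count begin? The end of the path offers a starting point of its own, and from there the calculation has a barrier of 37.4 kcal/mol in electronic energy above the minimum at the reactant end of the path at ωB97M-V/def2-TZVP//B3LYP-D3(BJ)/def2-SVP in the gas phase.

Where does the step lead?

The path shows a reaction energy of 4.9 kcal/mol in electronic energy between the minima at the two ends of the path at ωB97M-V/def2-TZVP//B3LYP-D3(BJ)/def2-SVP in the gas phase. The same ends show a reaction energy of 7.0 kcal/mol in electronic energy between the minima at the two ends of the path at B3LYP-D3(BJ)/def2-SVP in the gas phase. The products give a reaction energy of 7.1 kcal/mol in electronic energy between the separate, relaxed molecules of the two sides at ωB97M-V/def2-TZVP//B3LYP-D3(BJ)/def2-SVP in the gas phase.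

The blind forecast of -14.0 kcal/mol for the reaction energy in electronic energy between the separate, relaxed molecules of the two sides at ωB97M-V/def2-TZVP//B3LYP-D3(BJ)/def2-SVP in the gas phase lies 21.1 kcal/mol under the calculated value.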